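The opening thought on seeing the structures concerns the ring in `CC(=O)[C:3]1=[C:8](C)[CH2:7][O:2][C:4](=O)[CH2:6]1>>CC(=O)[C:3]([C:8](C)=[CH2:7])=[CH2:6].O=[C:4]=[O:2]`. As drawn, from left to right, this step is a retro-hetero-Diels-Alder loss of carbon dioxide from a 3,6-dihydro-2-pyranone to a diene. The ring as drawn has six atoms: C3, C8, C7, O2, C4 and C6. C3 and C8 carry the ring double bond, with an acetyl group on C3 and a methyl group on C8. C7 and C6 are methylene carbons, and C4 is a carbonyl carbon joined to the ring oxygen O2. Two bonds must break, C6-C4 and C7-O2. In the same step C6-C3 and C8-C7 rise to double bonds, C3-C8 drops to a single bond and O2-C4 rises to a double bond. What leaves the ring is `O=C=O`, and what remains is the diene `C=C(C)C(=C)C(C)=O`.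

The forecaster thought that the pi system would move outward as the two bonds lengthened. The forecaster reasoned that the acetyl group and the methyl group would both stabilise the developing diene. The forecaster argued that the main driving force would be the release of a small molecule and the stability of carbon dioxide. It judged that breaking two single bonds at once would still cost considerable enthalpy. The forecaster concluded that this cost would set the barrier, and it arrived at a figure from that balance. The forecaster argued that both bonds would be substantially broken at the saddle point. It expected the carbon dioxide to be still bent there, and it concluded that the transition state would be central. The forecaster thought that C7-O2 would be the weaker and more polar of the two bonds. It expected help from the allylic carbon C7, and it reasoned that C7-O2 should end up the longer bond at the saddle point. The forecaster reasoned that the acetyl-stabilised partial charge at C6 would restrain C6-C4.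

The energy of the step comes next. Energies are given in free energy (harmonic, 1 M) at PBE0-D3(BJ)/def2-TZVP//B3LYP-D3(BJ)/def2-SVP in the gas phase, unless something else is named, and a barrier is counted from the minimum at the reactant end of the path. With the saddle point and the minima on both sides kept as optimised at B3LYP-D3(BJ)/def2-SVP, the barrier in free energy (harmonic, 1 M) above the minimum at the reactant end of the path in the gas phase comes to 40.6 kcal/mol at B3LYP-D3(BJ)/def2-SVP, 40.3 kcal/mol at B3LYP/6-31G(d), 44.3 kcal/mol at ωB97X-D/6-311+G(d,p), 48.6 kcal/mol at ωB97X-D/def2-SVP and 43.5 kcal/mol at PBE0-D3(BJ)/def2-TZVP. The blind forecast of 32.0 kcal/mol for the barrier in free energy (harmonic, 1 M) above the minimum at the reactant end of the path at PBE0-D3(BJ)/def2-TZVP//B3LYP-D3(BJ)/def2-SVP in the gas phase was 11.5 kcal/mol too low. The overall balance of the step is a -1.7 kcal/mol reaction energy in free energy (harmonic, 1 M) between the minima at the two ends of the path at PBE0-D3(BJ)/def2-TZVP//B3LYP-D3(BJ)/def2-SVP in the gas phase.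

The motion that carries the ring apart appears in the calculation as a single imaginary frequency of 518i cm-1. C6-C4 makes up 58% of the stretching of the two breaking bonds in the imaginary mode, and C7-O2 makes up 42% of the stretching of the two breaking bonds in the imaginary mode.

The geometry comes next, beginning with the carbon-carbon bond of the ring. The path takes this bond from a C6-C4 distance of 1.52 Å at the reactant end of the path to a C6-C4 distance of 1.75 Å at the transition state. The forecast of 2.12 Å for C6-C4 was 0.37 Å too long. The carbon-oxygen bond is the other one to follow. Along the path it goes from a C7-O2 distance of 1.42 Å at the reactant end of the path to a C7-O2 distance of 2.21 Å at the transition state. The forecast of 2.22 Å for C7-O2 was 0.01 Å too long, which counts as a hit.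

How far each bond has come is a matter of bond order, and by bond order is meant the Wiberg bond order in the IAO basis, by charge the IAO charge, at B3LYP-D3(BJ)/def2-SVP. The optimised structure has C6-C4 with a bond order of 0.63 at the transition state and C7-O2 with a bond order of 0.28. C6-C4 has covered 35% of the way to its product bond order, while C7-O2 has covered 71% of the way to its product bond order. The two breaking bonds have made 53% of their change in bond order on average. At the transition state, C6-C4 is less advanced than C7-O2. The blind forecast that the transition state would be central holds: the saddle point is central.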